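Student: How do I follow this azide and this alkene through their reaction, bond by bond?

Tutor: Begin with the drawing and read off what stands on each reacting atom. The step as drawn is `Fc1ccc([N:5]=[N+:8]=[N-:2])cc1.C/[CH:3]=[CH:1]\[N+](=O)[O-]>>C[C@H:3]1[N:5](c2ccc(F)cc2)[N:8]=[N:2][C@H:1]1[N+](=O)[O-]`. In the azide, the chain of three nitrogens runs N5, N8, N2. N5 carries the fluorophenyl ring, with the fluorine opposite the point of attachment. N8, in the middle, bears the formal plus charge, and N2, at the open end, bears the formal minus charge. In the alkene, C3 and C1 are joined by the double bond. C3 carries a methyl group and one hydrogen; C1 carries the nitro group and one hydrogen.

Now read the right-hand side of the arrow. The product as drawn has a five-membered ring. It runs N5, N8, N2, C1, C3 and back to N5. The fluorophenyl ring stays on N5, the methyl group on C3 and the nitro group on C1. Two bonds form: N5-C3 and N2-C1. C3-C1 drops to a single bond, and so does N5-N8. So N5, the nitrogen with the ring, ends up bonded to the carbon with the methyl group, and N2 to the carbon with the nitro group. The step drawn here, read from left to right, is a 1,3-dipolar cycloaddition of an azide to an alkene.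

Two questions stay open, and we take them in turn along the path. For the energies, unless the sentence names something else, read every energy as electronic energy at B3LYP-D3(BJ)/def2-SVP in the gas phase and every barrier as measured from the complex of the two partners. For the bonds, by bond order is meant the Wiberg bond order in the IAO basis, by charge the IAO charge.

Where does the transition state lie? Early or late is judged here by the bond orders: on average the two forming bonds have come 36% of their way at the transition state (early under 40%, late over 60%), which makes it early; the place on the way, in per cent of the stretch, is a second measure. As for that second measure, 45% of the stretch of the path in which the bonds change lies before the transition state.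

How high does the path stand there? The calculation finds a barrier of 19.5 kcal/mol at B3LYP-D3(BJ)/def2-SVP in the gas phase, in electronic energy, above the complex of the two partners. Beside it stands a barrier of 22.5 kcal/mol at ωB97M-V/def2-TZVP//B3LYP-D3(BJ)/def2-SVP in the gas phase, in electronic energy, above the complex of the two partners.

Now keep your eye on N5-C3 and N2-C1. Once 49% of the stretch of the path in which the bonds change lies behind, the electronic energy at B3LYP-D3(BJ)/def2-SVP in the gas phase has come to 19.3 kcal/mol above the complex of the two partners; N5-C3 measures 2.06 Å (bond order 0.41), N2-C1 measures 2.09 Å (0.41).

Do these two bonds change together or one after the other? Along the path N5-C3 and N2-C1 change together. N5-C3 is half changed at 55% of the stretch of the path in which the bonds change, and N2-C1 is half changed at 56% of that stretch. The path has a single stage.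

Then return to N5-C3 and N2-C1. Once 96% of the stretch of the path in which the bonds change lies behind, the electronic energy at B3LYP-D3(BJ)/def2-SVP in the gas phase has come to 8.2 kcal/mol below the complex of the two partners; N5-C3 measures 1.58 Å (bond order 0.88), N2-C1 measures 1.56 Å (0.94).

From the point at 96% of that stretch the energy has 9.1 kcal/mol yet to fall to the minimum at the product end of the path. The step has a reaction energy of -17.3 kcal/mol at B3LYP-D3(BJ)/def2-SVP in the gas phase, in electronic energy, between the minima at the two ends of the path.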